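In `O=C(c1ccc[c:2]([N:9]=[N+:8]=[N-:6])[n:4]1)C(F)(F)F>>O=C(c1ccc[c:2]2[n:9][n:8][n:6][n:4]12)C(F)(F)F`, the one bond to be made is N4-N6, and no bond has to be broken. The step drawn here, read from left to right, is an azide-tetrazole ring closure. The reactant `[N-:6]=[N+:8]=[N:9][c:2]1cccc(C(=O)C(F)(F)F)[n:4]1` is a pyridine ring with a substituent on each of the two carbons flanking the ring nitrogen N4. C2 bears the azide group, a chain of three nitrogens, N9, N8 and N6, attached to the ring through N9. The other carbon next to N4 bears a trifluoroacetyl group, a ketone carbonyl joined to a trifluoromethyl group. None of its atoms carries a label, and none of its bonds changes as drawn. The three remaining ring carbons each carry a hydrogen. In the azide as drawn, N9 has no formal charge, N8 has a positive one and the terminal atom N6 has a negative one. N4 starts with two bonded neighbours, both of them ring carbons, and N6 starts with one, N8. The path from N4 to N6 runs through C2, N9 and N8, so a bond between its two ends closes a ring. The product `O=C(c1ccc[c:2]2[n:9][n:8][n:6][n:4]12)C(F)(F)F` has a new five-membered ring of C2, N9, N8, N6 and N4, which shares the atoms C2 and N4 with the six-membered ring. N4 now has three bonded neighbours, N6 has two, and no atom carries a formal charge. C2-N9 gains double-bond character, and N8-N6 remains a bond in the new ring. Both barriers are electronic energies in the gas phase, counted from the reactant at its lowest located minimum, on geometries from B3LYP-D3(BJ)/def2-SVP. Between B3LYP-D3(BJ)/def2-SVP and ωB97M-V/def2-TZVP this step's barrier moves by -0.9 kcal/mol: from 23.8 kcal/mol to 22.9 kcal/mol. The class's own record, 355 steps computed alike: a median move of -0.4 kcal/mol, eight of ten from -1.0 kcal/mol to +0.8 kcal/mol: this step lies inside that span. The class's median move, -0.4 kcal/mol, is small: what counts on a next step of this class computed alike is the allowance: the barrier at B3LYP-D3(BJ)/def2-SVP with the median added came within 1.2 kcal/mol of the barrier at ωB97M-V/def2-TZVP in eight of ten or more of these steps. Held against this step: the sum, 23.4 kcal/mol, lies 0.5 kcal/mol from the barrier at ωB97M-V/def2-TZVP, 22.9 kcal/mol: inside the allowance.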